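Question: what does a chain of two computed steps make of methyl vinyl ether and acetonitrile, which bonds change in each step, and how high does the energy profile stand?

Answer. The first side holds two molecules, drawn apart. One is methyl vinyl ether, `C=COC`, with labels `C[O:3][CH:6]=[CH2:4]`. Its oxygen O3 carries a methyl group on one hand and the vinyl carbon C6 on the other. C6 bears one hydrogen and is double-bonded to the terminal methylene carbon C4. The second molecule is acetonitrile, `CC#N`, with labels `C[C:1]#[N:9]`. It has a methyl group on C1, and C1 is triple-bonded to N9. Neither drawing shows a ring or a formal charge.

One atom, one label, from the first structure to the last: that is our bookkeeping. Among like atoms of a molecule the calculations do not say which one carries a label on. From the first structure to the last, by the labels: C6-N9, C1-C6 and C4-O3 are there at the end and were not at the start; C6-O3 was there at the start and is not at the end; C1-O3 forms and breaks again on the way.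

Which of these changes belongs to which step, what molecule does each step give, and how high is each saddle point?

The first step brings the two molecules into one. In step 1 C6-N9 and C1-O3 form and C6-O3 breaks. At its saddle point the reacting atoms C6, N9, C1 and O3 form a ring of four atoms. The product is `C=C/N=C(/C)OC`, with labels `C/[C:1](=[N:9]/[CH:6]=[CH2:4])[O:3]C`. The drawing can be read atom by atom. N9 stands between C6 and C1. The methoxy oxygen O3 is bonded to C1, which keeps its methyl group. What was drawn as a triple bond between C1 and N9 in the nitrile is drawn as a double bond in the product. The vinyl group of C6 and C4 keeps its double bond and now hangs on nitrogen where it hung on oxygen in the reactant. C6 carries one hydrogen and C4 two on both sides of this step. The product has no ring. How high is the saddle point of this step?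

A barrier counts from the side before its step, each molecule optimised on its own; all energies are electronic energies, without zero-point or thermal corrections, at B3LYP-D3/TZVP in the gas phase. Bond orders and charges are ours, at B3LYP-D3(BJ)/def2-SVP on the RGD1 data set's geometries; the energies, at B3LYP-D3/TZVP, are the set's own; it tied each saddle point to its reaction by a trained classifier and reports no path followed from any of them at a DFT level.

The calculation finds a barrier of 75.0 kcal/mol for step 1. Beside it stands a reaction energy of -7.0 kcal/mol for step 1. How far has each changing bond come at this saddle point? For the numbers that speak to this, bond orders are Wiberg bond orders in the IAO basis and charges are IAO charges, at B3LYP-D3(BJ)/def2-SVP on the data set's geometries. The optimised saddle point has 1.93 Å for C6-N9 and 1.62 Å for C1-O3 and 1.71 Å for C6-O3 at the saddle point of step 1. Its bond orders show C6-N9 with a bond order of 0.47, C1-O3 with a bond order of 0.61 and C6-O3 with a bond order of 0.57. The bond of the former nitrile appears as C1-N9 with a bond order of 2.19.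

The second step has a single reactant, `[CH2:4]=[CH:6]/[N:9]=[C:1](/C)[O:3]C`. In it O3 sits on C1, C1 is double-bonded to N9, N9 is bonded to C6, and C6 is double-bonded to C4. In step 2 C1-C6 and C4-O3 form and C1-O3 breaks. Here the reacting atoms C1, C6, C4 and O3 form a ring of four atoms at the saddle point. The product is `COCC1N=C1C`, with labels `C[C:1]1=[N:9][CH:6]1[CH2:4][O:3]C`. In this drawing C1, N9 and C6 make a three-membered ring. The double bond between C1 and N9 lies inside that ring, and the methyl group stays on C1. C6-C4 drops to a single bond. C4 stands outside the ring as a methylene group, and it carries the methoxy oxygen O3. The methoxy group has changed its carbon, and a ring has closed where the reactant had none. How high is this saddle point?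

In the calculation this step has a barrier of 95.3 kcal/mol for step 2. Its two sides give a reaction energy of 28.8 kcal/mol for step 2. For the back reaction there is a reverse barrier of 66.5 kcal/mol for step 2. And how do the changing bonds look here? The computed geometry shows 1.77 Å for C1-C6 and 2.14 Å for C4-O3 and 2.00 Å for C1-O3 at the saddle point of step 2. The bond orders are C1-C6 with a bond order of 0.48, C4-O3 with a bond order of 0.31 and C1-O3 with a bond order of 0.39. The former vinyl double bond appears as C6-C4 with a bond order of 1.50.

With both steps told and the last side reached, what does the profile look like as a whole?

We have joined these steps, which the data set holds as separate entries: one entry's product is the next entry's reactant, and its energies in the two entries agree within 0.05 kcal/mol. The numbers do not say that a molecule would take this road.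

The joined profile has the saddle point of step 1 lying 75.0 kcal/mol above the starting molecules. Next on it comes the product of step 1 lying 7.0 kcal/mol below the starting molecules. On the two directions at this middle side: the way on from the product of step 1, 95.3 kcal/mol to get over step 2's saddle point, is higher than the way back, 82.0 kcal/mol to get over step 1's. On the two steps set side by side: step 2 has the largest barrier, 95.3 kcal/mol, which is also the largest rise to any later saddle point: judged by electronic energy, it is the slowest step of this chain. On the three-membered ring product: the end of this chain lies 21.8 kcal/mol above the starting molecules. On the two saddle points: the saddle point of step 2, 88.3 kcal/mol above the starting molecules, is the highest point of this chain. The bookkeeping for that point is this: step 2's barrier, 95.3 kcal/mol, is counted from the product of step 1, which lies 7.0 kcal/mol below the starting molecules: so the saddle point of step 2 lies 88.3 kcal/mol above the starting molecules.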